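`COC[N:8]=[N+:3]=[N-:2].COCC[C:4]#[CH:1]>>COCC[c:4]1[n:2][n:3][n:8](COC)[cH:1]1`

`COC[N:8]=[N+:3]=[N-:2].FC(F)(F)C[C:4]#[CH:1]>>COC[n:8]1[n:3][n:2][c:4](CC(F)(F)F)[cH:1]1`

Each of the two reactions drawn here, read from left to right, is a 1,3-dipolar cycloaddition of an azide to an alkyne.

The two drawings differ at one place: the alkyne of the methoxymethyl member carries a methoxymethyl group where the alkyne of the trifluoromethyl member carries a trifluoromethyl group. Each alkyne is terminal. C1 bears the hydrogen, C4 bears a methylene carbon, and the varied group stands on that methylene carbon. The varied group is thus bonded to a neighbour of C4: its first atom lies two bonds from C4 and stands on no atom that gains a bond. The azide is the same molecule in both members, methoxymethyl azide. N8 carries its methoxymethyl group, which stays unchanged from one member to the other; N3 is the central nitrogen and N2 the terminal one. In both reactions two bonds form, N8-C1 and N2-C4, and no bond breaks as drawn. Each product is a triazole, a five-membered aromatic ring running N8, N3, N2, C4, C1. In that ring N8 keeps the methoxymethyl group of the azide, C1 keeps its hydrogen, and C4 keeps the methylene carbon with the varied group.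

Both members' barriers are counted from the separated molecules; every barrier below is computed at B3LYP-D3(BJ)/def2-SVP in the gas phase; both kinds of energy rest on the geometries computed at B3LYP-D3(BJ)/def2-SVP, and the harmonic frequencies are computed there too; a gap is called only where it is larger than 1.0 kcal/mol; the zero-point-corrected energy is the electronic energy plus the zero-point energy of the harmonic vibrations.

The methoxymethyl member's barrier stands at 15.0 kcal/mol and the trifluoromethyl member's at 12.7 kcal/mol in electronic energy; the gap is 2.3 kcal/mol, and the lower barrier is the trifluoromethyl member's.

The methoxymethyl member comes to a barrier of 15.6 kcal/mol in the zero-point-corrected energy, the trifluoromethyl member to one of 13.4 kcal/mol; between the two lies a gap of 2.2 kcal/mol, the trifluoromethyl member being the lower.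

With the change of the kind of energy the methoxymethyl member's barrier moves by +0.6 kcal/mol and the trifluoromethyl member's by +0.7 kcal/mol; the trifluoromethyl member's barrier less the methoxymethyl member's makes a gap of -2.3 kcal/mol before the change and of -2.2 kcal/mol after, a move of 0.1 kcal/mol.

Taking the counted pairs of the class together, 420 pairs of 327 reactions, a gap moves by 0.1 kcal/mol in the median where a barrier moves by 0.7 kcal/mol (sizes alone), and by 0.2 kcal/mol or less in eight pairs of ten; counted over the 226 pairs whose gap is called in electronic energy: the same order in the zero-point-corrected energy in 208, the other order in none, too close to call in 18; this pair is one of those counted.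

When a further pair of the class is taken up, what the gap is in electronic energy serves as the estimate in the zero-point-corrected energy, and 0.2 kcal/mol is what eight of ten keep within; a single barrier is another matter: its median move, 0.7 kcal/mol, is at least twice the gap's, 0.1 kcal/mol; the 0.2 kcal/mol comes from the spread of the gaps' moves and holds nothing of the error of the harmonic treatment.

Here the gap moves by 0.1 kcal/mol and so lies within the 0.2 kcal/mol that eight of ten keep; the pair's order holds: the trifluoromethyl member has the lower barrier in electronic energy and in the zero-point-corrected energy.

How often such an estimate holds was counted on some computed cases of the class; for further cases it may hold less often.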